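How far along its path does the saddle point of this step lie, and how does that stand among steps of its kind?

Let us take it slowly. Begin at the reactant end of the path, before any bond has started to change. Two ketene molecules are there, and the whole change as drawn is `CC(C)(C)C=[C:1]=[O:7].C[C:5](Cl)=[C:4]=O>>CC(C)(C)/C=[C:1]1\[O:7][C:4](=O)[C@@:5]1(C)Cl`.

The step drawn here, read from left to right, is a [2+2] cycloaddition of two ketenes to a 4-alkylidene beta-lactone (the diketene type).

Now read each molecule atom by atom. One ketene is `CC(C)(C)C=[C:1]=[O:7]`. Its C1 is the central carbon of the ketene unit: it has a double bond to O7 and a double bond to a carbon that carries one hydrogen and a tert-butyl group. C1 itself bears no substituent, and the tert-butyl group stands one atom away from it. The other ketene is `C[C:5](Cl)=[C:4]=O`. Here C4 is the central carbon, double-bonded to C5 on one side and to an unlabelled oxygen on the other. C5 is the substituted end, and it bears a methyl group and a chlorine atom.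

Now the bonds. Two bonds form between the molecules. C5-C1 is a new carbon-carbon bond, joining the substituted end of the chlorine-bearing ketene to the central carbon of the tert-butyl ketene. C4-O7 is a new carbon-oxygen bond, joining the central carbon of the chlorine-bearing ketene to the oxygen of the tert-butyl ketene. C5-C4 drops to a single bond, and C1-O7 drops to a single bond. The double bond from C1 to the carbon with the tert-butyl group stays, and so does the double bond from C4 to its unlabelled oxygen.

Drawn out, the product is `CC(C)(C)/C=[C:1]1\[O:7][C:4](=O)[C@@:5]1(C)Cl`. Its ring has four members: three carbon atoms and one oxygen atom. Walking round it, one passes C1, O7, C4 and C5, and then returns to C1. The tert-butyl group stands on the alkylidene carbon outside the ring. C5 now carries four different groups: the methyl group, the chlorine atom, C4 and C1.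

Where between these two ends does the saddle point stand, and how far have C5-C1 and C4-O7 come there?

Counted from the complex of the two partners, the energies are electronic, at B3LYP-D3(BJ)/def2-SVP in the gas phase; how far a bond has come is measured by the share made of its change in Wiberg bond order from end to end of the path. 20.9 kcal/mol is the barrier, -28.3 kcal/mol the reaction energy. The saddle point has C5-C1 at 1.77 Å (bond order 0.57) and C4-O7 at 2.60 Å (bond order 0.09).

On the mean the two forming bonds have come 34% of their way at the saddle point; the 251 steps of its class computed alike show a median of 33%, eight of ten between 26% and 44%: this step lies inside that span. Up to a reaction energy of -30.8 kcal/mol, their median, these steps make up the more downhill half, with saddle points at a median of 28%; the other half at 39%: in this class the bonds have come less far at the saddle points of the more downhill steps; this step is of the less downhill half. Three classes computed alike, in the order of their median reaction energies, each with that median and with the median of how far the bonds have come at its saddle points: a 1,3-dipolar cycloaddition of an azomethine imine to an alkene, 120 steps: -37.5 kcal/mol, 31%; this step's class, 251 steps: -30.8 kcal/mol, 33%; a loss of carbon dioxide from a 1,3,4-oxathiazol-2-one to a nitrile sulfide, 44 steps: +8.6 kcal/mol, 62%. In 97 of every 100 steps of this step's class the bond that stands in C5-C1's place is further along at the saddle point than the one in C4-O7's, in 0 the other way round; in 3 the two are level or no call can be made; in this step C5-C1 is the further along. Eight of ten or more of the steps of this step's class keep within 11 points of its median; allow for as much on a next step of the class; less far the more downhill that next step is.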